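Two groups stand at the ends of the three-carbon chain in `Cl/[CH:3]=[CH:1]/[CH2:4][SiH3:6]>>Cl[C@@H:3]([SiH3:6])[CH:1]=[CH2:4]`: a chlorine on C3 and a silyl group on C4. The step drawn here, read from left to right, is a 1,3-silyl shift of an allylsilane. In the reactant, C3 is an alkene carbon: it bears the chlorine and one hydrogen, and a double bond joins it to C1. C1 bears one hydrogen and is joined by a single bond to C4, a methylene carbon. C4 carries two hydrogens and Si6, the silicon of the silyl group, which has three hydrogens of its own. Across the double bond, the chlorine and C4 are drawn on opposite sides. The molecule is an open chain with no formal charge on any atom, and its five heavy atoms are the chlorine, three carbons and the silicon. C3 and C4 are both attached to C1 and are not bonded to each other, and the silicon is bonded to C4 alone. Four bonds change between the labelled atoms. Si6-C4 breaks. Si6-C3 forms. C4-C1 rises to a double bond. C1-C3 drops to a single bond. The chlorine keeps its place on C3, and every hydrogen keeps its atom. The product has a new Si6-C3 bond and a new double bond at C4-C1, with C4 now a terminal methylene group. C3 now bears chlorine, silicon, hydrogen and C1, four different substituents, and the product is drawn with one defined configuration at that carbon. On geometries from B3LYP-D3(BJ)/def2-SVP throughout: electronic energies in the gas phase, with barriers from the reactant at its lowest located minimum. The barrier of this step: 53.5 kcal/mol at B3LYP/def2-SVP; 52.1 kcal/mol at B3LYP-D3(BJ)/def2-SVP; the move, -1.4 kcal/mol. The 34 steps of its class computed alike show -1.9 kcal/mol in the median for that change, eight of ten between -2.8 kcal/mol and -0.3 kcal/mol: this step lies inside that span. In eight of ten or more of these steps the class's median, added to the barrier at B3LYP/def2-SVP, gave the barrier at B3LYP-D3(BJ)/def2-SVP to within 1.6 kcal/mol: on a next step of the class computed alike allow for that much. On this step itself 53.5 kcal/mol with the median added gives 51.6 kcal/mol, 0.5 kcal/mol from the 52.1 kcal/mol at B3LYP-D3(BJ)/def2-SVP: within that allowance.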